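Look at what hangs on the reacting carbons in `O=[C:9]=[CH:4]C(F)(F)F.CC(C)[C:7](C)=[C:8]=O>>CC(C)[C@:7]1(C)[C:9](=O)[C@@H:4](C(F)(F)F)[C:8]1=O`. One molecule, `O=[C:9]=[CH:4]C(F)(F)F`, is a ketene whose end carbon C4 carries one hydrogen and a trifluoromethyl group, and whose central carbon C9 is double-bonded to C4 and to an oxygen. The other, `C[C:7](=[C:8]=O)C(C)C`, is a ketene too: its end carbon C7 carries a methyl group and an isopropyl group and no hydrogen, and its central carbon C8 is double-bonded to C7 and to an oxygen. The two end carbons thus carry different groups: the trifluoromethyl group stands next to the hydrogen on C4, the methyl group next to the isopropyl group on C7. The two central carbons carry nothing but their oxygens.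

Now follow the labels. The end carbon of each molecule bonds to the central carbon of the other: C4 to C8, C7 to C9. So two new bonds form, C4-C8 and C9-C7. C4-C9 drops to a single bond, and C7-C8 drops to a single bond. Both oxygens stay on their carbons, which end up as ketone carbons. Walking round the product `CC(C)[C@:7]1(C)[C:9](=O)[C@@H:4](C(F)(F)F)[C:8]1=O` gives C7, C9, C4, C8 and back to C7, a four-membered ring of carbon. C8 and C9 share no bond in that ring; C4 and C7 link them on either side. C7 ends up with four carbon neighbours: its methyl group, its isopropyl group, C8 and C9. C4 ends up with its hydrogen, its trifluoromethyl group, C8 and C9. The product as drawn has both C4 and C7 as stereocentres.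

Energies are electronic, at B3LYP-D3(BJ)/def2-SVP; the barrier is counted from the complex of the two partners; each number in a solvent rests on single points at the gas-phase geometries and is set against the gas phase; 0.5 kcal/mol or less counts as about the same. In the calculation this step has a barrier of 30.0 kcal/mol in the gas phase. Acetonitrile lowers the barrier by 5.1 kcal/mol in the conductor-like model and lowers it by 5.2 kcal/mol in SMD. Toluene lowers the barrier by 2.6 kcal/mol in the conductor-like model and lowers it by 2.3 kcal/mol in SMD. In the conductor-like model the barrier comes out 2.5 kcal/mol lower in acetonitrile than in toluene. Charges are IAO charges. The labelled atoms are the carbons C4 and C9 of `O=[C:9]=[CH:4]C(F)(F)F` and the carbons C7 and C8 of `C[C:7](=[C:8]=O)C(C)C`: C4-C8 and C9-C7 are the new bonds, C4-C9 drops to a single bond, and C7-C8 drops to a single bond. At the transition state the labelled atoms bear 0.25 e less charge, signs aside, than at the reactant end of the path. Of every 100 steps computed alike whose labelled atoms bear over 0.10 e less charge, signs aside, at the transition state, acetonitrile in the conductor-like model lowers the barrier in 31, leaves it about the same in 36 and raises it in 33: this step is one of the 31 with the lower barrier; in SMD acetonitrile lowers this step's barrier.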